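`c1(c(N(C(CSc2ncncc2-c2cccc3ccccc32)=O)C[CH:6]=[CH2:2])[c:3]cc(C(=O)OC)c1)Br`

How far apart do C3 and C2 stand at the transition state of this step? Look at the reaction as drawn: `c1(c(N(C(CSc2ncncc2-c2cccc3ccccc32)=O)C[CH:6]=[CH2:2])[c:3]cc(C(=O)OC)c1)Br>>c1(Br)cc(c[c:3]2c1N(C[CH:6][CH2:2]2)C(CSc1c(-c2c3ccccc3ccc2)cncn1)=O)C(OC)=O`. The drawing shows a six-membered ring closure by an aryl radical onto an allyl group.

Start with the reactant. C3 is a carbon of the benzene ring, and it carries the unpaired electron. The ring carbon beside it bears the nitrogen, the next carbon round bears the bromine, and the ester group stands opposite the nitrogen. What else sits on that nitrogen? The allyl group, and an amide carbonyl whose chain runs through a sulfur atom to a pyrimidine ring with a naphthyl group on it. The allyl group ends in C6 and C2, joined by a double bond, with C2 as the terminal methylene.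

Which bonds have to change? One bond forms: C2-C3, the new bond that closes the ring. C2-C6 falls to a single bond, and in the product C6 bears the unpaired electron. That leaves you with open questions. How long are these two bonds at the transition state? How large is the barrier? Where does the step finish?

Take the geometry now. The computation finds C2-C3 measuring 2.34 Å at the saddle, next to a C2-C6 distance of 1.34 Å in the transition state. Set that beside a C2-C6 length of 1.32 Å in the path's first minimum. For comparison, the finished ring shows a C2-C3 length of 1.51 Å at the path's product end and a C2-C6 distance of 1.49 Å at the path's product end.

Now the energies. Note that the zero is the path's first minimum, in gas-phase electronic energy. The origin of geometries and energies is the neural network potential OrbMol v2. So how high is the climb? This step has a barrier of 3.2 kcal/mol. And where does it finish? Closing the ring comes with a -40.5 kcal/mol reaction energy, from the first minimum to the last. The barrier comes from one starting conformer. The potential aims to copy ωB97M-V with def2-TZVPD.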